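`CC(C)(C)O/[CH:6]=[CH:7]/[O:3][CH2:5]/[CH:8]=[CH:2]/C`

One bond has to be made and one has to be broken: C6-C2 forms and O3-C5 breaks. The reactant is `CC(C)(C)O/[CH:6]=[CH:7]/[O:3][CH2:5]/[CH:8]=[CH:2]/C`, the product `CC(C)(C)O[C@H:6]([C@H:2](C)[CH:8]=[CH2:5])[CH:7]=[O:3]`.

What else has to shift is read off the drawn structures. In the reactant O3 links C7 to the methylene carbon C5. C6 and C7 share a double bond, and so do C8 and C2. In the product C7-O3 rises to a double bond, that of the aldehyde group, and C5-C8 rises to a double bond at the new vinyl end. C6-C7 drops to a single bond, and C8-C2 drops to a single bond as well. C6 keeps its tert-butoxy group and C2 keeps its methyl group, so the new bond joins two carbons that each carry a substituent.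

Which atoms take part at the transition state? They are C6, C7, O3, C5, C8 and C2. The reacting atoms form a ring of six atoms there, and its shape in the calculation is a boat.

Three things remain open. Where in the course of the bond changes does the transition state lie? How high is the barrier? And do the making of C6-C2 and the breaking of O3-C5 go together, or one after the other?

Two conventions are needed for the walk along the path. For the energies, barriers are counted from the minimum at the reactant end of the path; unless something else is named they are given in electronic energy, in the gas phase, at B3LYP-D3(BJ)/def2-SVP. For the bonds, by bond order is meant the Wiberg bond order in the IAO basis.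

The place to look on the reactant side is the pair of atoms O3 and C5, and across the ring the pair C6 and C2. According to the calculation, at 27% of the stretch of the path in which the bonds change the electronic energy at B3LYP-D3(BJ)/def2-SVP in the gas phase is 22.3 kcal/mol above the minimum at the reactant end of the path, with C6-C2 at 2.65 Å (bond order 0.12), O3-C5 at 1.88 Å (0.52).

Where does the top of the path lie? In the computed path the transition state lies at 40% of the stretch of the path in which the bonds change.

How high is that top? The path's own value is a 23.9 kcal/mol barrier in electronic energy above the minimum at the reactant end of the path at B3LYP-D3(BJ)/def2-SVP in the gas phase. A second treatment on the same geometries gives a 32.3 kcal/mol barrier in electronic energy above the minimum at the reactant end of the path at ωB97M-V/def2-TZVP//B3LYP-D3(BJ)/def2-SVP in the gas phase.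

Beyond the top, the same two distances are the ones to follow toward the product end, where C6 and C2 are to become neighbours and O3 belongs to the aldehyde group. On that side of the path, at 77% of the stretch of the path in which the bonds change the electronic energy at B3LYP-D3(BJ)/def2-SVP in the gas phase is 14.5 kcal/mol above the minimum at the reactant end of the path, with C6-C2 at 2.05 Å (bond order 0.63), O3-C5 at 2.48 Å (0.05).

There remains the question of the sequence of the two bond changes. The calculation finds that along the path C6-C2 lags behind O3-C5.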